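Question: how high is the barrier of the step `O=[S:2]1CCC1.Fc1ccc([C:8](=[O:6])[O:4][OH:1])cc1>>O=[S:2]1(=[O:1])CCC1.Fc1ccc([C:8]([OH:6])=[O:4])cc1`, and which number deserves that name?

S2 sits in a four-membered ring, bonded to two ring carbons and to an oxygen atom. O1 carries H1 and is bonded to O4. O4 stands on the carbonyl carbon C8, whose other oxygen is O6, and C8 is attached to a benzene ring with fluorine para to it. Comparing the two sides of the drawing, S2-O1 forms and H1-O6 forms, while O1-H1 breaks and O1-O4 breaks. O4-C8 rises to a double bond and C8-O6 drops to a single bond.

As drawn, from left to right, this step is an oxidation of a sulfoxide to a sulfone by a peracid. The barrier is computed for the neutral sulfoxide and the neutral peracid in the gas phase, so it gives no rate, and this step alone does not show how a sulfoxide compares with its sulfide.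

How high does the saddle point lie, what does each kind of energy make of it, and from which starting point is it counted? All the barriers below belong to one and the same saddle point. Unless the sentence names something else, read every energy as electronic energy at ωB97M-V/def2-TZVP on geometries from B3LYP-D3(BJ)/def2-SVP in the gas phase and every barrier as measured from the separated molecules.

On that footing the calculation has a 17.4 kcal/mol barrier at ωB97M-V/def2-TZVP//B3LYP-D3(BJ)/def2-SVP in the gas phase, in electronic energy, above the separated molecules. The next kind of energy carries a 17.6 kcal/mol barrier at ωB97M-V/def2-TZVP//B3LYP-D3(BJ)/def2-SVP in the gas phase, in electronic energy with zero-point energy, above the separated molecules. One rung on stands a 17.6 kcal/mol barrier at ωB97M-V/def2-TZVP//B3LYP-D3(BJ)/def2-SVP in the gas phase, in enthalpy, above the separated molecules.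

The free energy of activation is the free energy of the saddle point minus the free energy of the starting point, each taken at a stated temperature and standard state. For this saddle point the calculation finds a 29.0 kcal/mol barrier at ωB97M-V/def2-TZVP//B3LYP-D3(BJ)/def2-SVP in the gas phase, in free energy (harmonic, 1 atm), above the separated molecules. The treatment of the low modes comes next, with a 30.6 kcal/mol barrier at ωB97M-V/def2-TZVP//B3LYP-D3(BJ)/def2-SVP in the gas phase, in free energy (low modes after Grimme, 1 atm), above the separated molecules. Passing to the other standard state leads to a 27.1 kcal/mol barrier at ωB97M-V/def2-TZVP//B3LYP-D3(BJ)/def2-SVP in the gas phase, in free energy (harmonic, 1 M), above the separated molecules. Both changes applied at once give a 28.7 kcal/mol barrier at ωB97M-V/def2-TZVP//B3LYP-D3(BJ)/def2-SVP in the gas phase, in free energy (low modes after Grimme, 1 M), above the separated molecules.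

From where is the barrier counted? The two partners also form a complex, and that complex is a second starting point. Measured from there, the saddle point has a 22.2 kcal/mol barrier at ωB97M-V/def2-TZVP//B3LYP-D3(BJ)/def2-SVP in the gas phase, in electronic energy, above the complex of the two partners. Its free-energy counterpart is a 23.6 kcal/mol barrier at ωB97M-V/def2-TZVP//B3LYP-D3(BJ)/def2-SVP in the gas phase, in free energy (harmonic, 1 atm), above the complex of the two partners.

How far apart do the two zeros lie? Counted from the complex of the two partners the barrier in electronic energy at B3LYP-D3(BJ)/def2-SVP in the gas phase is 8.0 kcal/mol higher than counted from the separated molecules. One caution: in a basis of this size each partner borrows the other's basis functions once the two are close, which lowers the complex and the transition state by a few kcal/mol against the separated molecules (basis-set superposition).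

Where does the step lead? The step has a -62.9 kcal/mol reaction energy at B3LYP-D3(BJ)/def2-SVP in the gas phase, in electronic energy, between the minima at the two ends of the path. The path has a -78.5 kcal/mol reaction energy at ωB97M-V/def2-TZVP//B3LYP-D3(BJ)/def2-SVP in the gas phase, in electronic energy, between the minima at the two ends of the path.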